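In `OC[C@@H:8]([O:4][CH:1]=[CH2:2])[CH:9]=[CH2:6]>>OC/[CH:8]=[CH:9]/[CH2:6][CH2:2][CH:1]=[O:4]` the bond that has to be made is C2-C6 and the bond that has to be broken is O4-C8. Where do these two bonds stand in the reactant? Reading along the drawn structure gives an open chain of six atoms: C2, C1, O4, C8, C9, C6. C2 and C6 are its two ends, each a terminal methylene carbon of a double bond, and O4-C8 is the middle bond of the chain. The reactant is an allyl vinyl ether, with C2 and C1 as the vinyl group on O4 and with C8, C9 and C6 as the allyl part, and the change is a Claisen rearrangement: the two ends join and the middle comes apart.

The two double bonds of the reactant have to change as well. C2-C1 drops to a single bond, and C9-C6 drops to a single bond. C1-O4 rises to a double bond, and the product carries an aldehyde group at C1. C8-C9 rises to a double bond, drawn trans in the product. C8 is the one stereocentre of the reactant as drawn, bearing O4, C9, a hydrogen and the hydroxymethyl group. In the product C8 is a doubly bonded carbon with the hydroxymethyl group still on it, and the stereocentre is gone. C2 and C6, now both methylene groups, link C1 to C9, and the product is an unbranched chain of six carbon atoms with the aldehyde group at one end and the hydroxyl group at the other. Each of these changes belongs to the same step. How high is the pass between these two structures?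

Energies are electronic, at B3LYP-D3(BJ)/def2-SVP; the barrier is counted from the minimum at the reactant end of the path; each number in a solvent rests on single points at the gas-phase geometries and is set against the gas phase; 0.5 kcal/mol or less counts as about the same. At the saddle point the reacting atoms form a ring of six atoms in a chair. For this rearrangement the calculation finds a barrier of 23.0 kcal/mol in the gas phase. The hydroxyl group stands outside that ring, on the carbon attached to C8. The conductor-like model lowers the barrier by 0.3 kcal/mol in acetonitrile and lowers it by 0.1 kcal/mol in toluene: both count as about the same as in the gas phase. SMD lowers the barrier by 0.7 kcal/mol in acetonitrile and lowers it by 0.8 kcal/mol in toluene. Between the conductor-like model and SMD the barrier differs most for toluene: by 0.7 kcal/mol, SMD's being the lower. By charge is meant the IAO charge. The labelled atoms as drawn are the vinyl carbons C1 and C2, the ether oxygen O4, the stereocentre C8 and the allyl carbons C9 and C6, and at them C2-C6 forms, O4-C8 breaks, C1-O4 rises to a double bond, C8-C9 rises to a double bond, C2-C1 drops to a single bond and C9-C6 drops to a single bond. The labelled atoms bear about as much charge, whatever its sign, at the transition state as at the reactant end of the path. In every 100 steps computed alike whose labelled atoms bear about as much charge, signs aside, at the transition state, acetonitrile in the conductor-like model lowers the barrier in 51, raises it in 16 and leaves it about the same in 33: this step belongs to the 33 with about the same barrier; in SMD acetonitrile lowers this step's barrier.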